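In `CCOC(C)(C)[CH:5]=[O+:2][BH-:8](C)C>>CCOC(C)(C)[CH2:5][O:2][B:8](C)C` the bond to be made is H8-C5 and the bond to be broken is B8-H8, the hydrogen H8 passing from boron to carbon within one molecule. The reactant joins a carbonyl unit to a boron unit through oxygen: the chain runs C5, O2, B8, with C5-O2 drawn as a double bond and a single bond from O2 to B8. O2 carries a formal positive charge and B8 a formal negative charge. Besides H8, B8 bears two methyl groups. C5 bears one hydrogen and one neighbouring carbon. That neighbouring carbon carries two methyl groups and an ethoxy group, and it has no hydrogen. In the product, C5 now bears two hydrogens, the former H8 among them, C5-O2 drops to a single bond, and B8, with its hydrogen gone, has three neighbours: O2 and the two methyl groups. Neither O2 nor B8 carries a formal charge there. A card (a summary in numbers, counted over reactions of one class) of this reaction's class rests on 44 reactions that we have computed ourselves; each is, as drawn, a hydride shift from boron to carbon in the Lewis adduct of a borane and a carbonyl compound; they all start from the adduct of formaldehyde, an aldehyde whose formyl group stands on a saturated carbon, methyl glyoxylate, or a ketone, and borane or dimethylborane, and have their barrier counted from that adduct, not from the free reactants. All energies here are electronic, at ωB97M-V/def2-TZVP//B3LYP-D3(BJ)/def2-SVP in the gas phase, and a barrier is measured from the minimum at the reactant end of the path. From 11.0 kcal/mol to 14.8 kcal/mol run the middle eight tenths of the card's barriers; the median of all is 13.2 kcal/mol. With each member left out in turn, the median of the others misses its barrier by 1.1 kcal/mol on the mean and comes within two kcal/mol for 82% of them. Estimated from the other members alone, this reaction's barrier is 13.2 kcal/mol. 11.9 kcal/mol is the barrier from this reaction's own calculation. Held against the range that eight in ten of the card's barriers fill, this barrier lies inside it. The estimate came out 1.3 kcal/mol too high, a miss about as large as the card's mean error of 1.1 kcal/mol. At the saddle point, H8-C5 measures 1.95 Å to 2.12 Å in eight of ten of the card's reactions, 2.06 Å by the card's estimate and 1.96 Å in the calculation; B8-H8 measures 1.24 Å to 1.26 Å in eight of ten of the card's reactions, 1.24 Å by the card's estimate and 1.26 Å in the calculation.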